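Which bonds change between the named atoms in `C[N+:4](C)([CH2-:7])[CH2:2][CH2:5]C1CC1>>C[N:4](C)[CH3:7].C1CC1[CH:5]=[CH2:2]`? In `[CH2-:7][N+:4](C)(C)[CH2:2][CH2:5]C1CC1`, N4 bears a formal positive charge and two methyl groups, and its other two bonds go to C7, a methylene carbon with a formal negative charge, and to C2, a methylene carbon bonded to C5. C5 carries a cyclopropyl ring and H5, and C5 is reached from C7 through N4 and C2. The step drawn here, read from left to right, is an alpha',beta elimination of a free ammonium ylide over five centres, the ylide carbon taking the beta hydrogen, giving an alkene and a tertiary amine. Between the named atoms, the H5-C5 bond breaks and the new H5-C7 bond forms, and H5 passes from C5 to C7. The C2-N4 bond breaks, and C5-C2 rises to a double bond in the alkene `C=CC1CC1`. C7 ends as a methyl group on N4 in the tertiary amine `C[N:4](C)[CH3:7]`, where N4 and C7 carry no formal charge. The geometries are those optimised in the gas phase, and a solvent model enters by single-point energies on them; the zero of every barrier is the reactant at its lowest located minimum; every barrier here is an electronic energy at B3LYP-D3(BJ)/def2-SVP. This step's barrier stands at 13.4 kcal/mol in a conductor-like polarizable continuum model of acetonitrile and at 15.0 kcal/mol in the SMD (solvation model based on density) continuum model of acetonitrile: the change of model shifts the barrier by +1.6 kcal/mol. Taking the 35 counted steps of the class together, a median shift of +1.5 kcal/mol is found, and a span of +1.0 kcal/mol to +1.7 kcal/mol for eight of ten; this step is one of the counted; it lies within that span. When a further step of the class is taken up, add 1.5 kcal/mol to its barrier in the conductor-like model of acetonitrile to estimate the one in the SMD model of acetonitrile; that estimate has a margin of 0.5 kcal/mol (so far does the span reach from its median); no error of a continuum model is in that margin, only the spread of the shift. For the step at hand, 13.4 kcal/mol plus 1.5 kcal/mol gives 14.9 kcal/mol; the calculation in the SMD model of acetonitrile gives 15.0 kcal/mol; the two lie 0.1 kcal/mol apart, inside the margin; without the 1.5 kcal/mol of the rule the gap is 1.6 kcal/mol. On the same geometries the more reliable ωB97M-V/def2-TZVP puts this step's gas-phase barrier 9.4 kcal/mol higher than B3LYP-D3(BJ)/def2-SVP does.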